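Exam question: follow the step `C[N:6]=[N+:4]=[N-:8].C1COC(C[C:2]#[CH:9])O1>>C[n:6]1[n:4][n:8][c:2](CC2OCCO2)[cH:9]1` from the reactant end of its path to the product end, and say where its transition state lies and how its new bonds change.

The answer starts at the reactant end, with two separate molecules. The azide `C[N:6]=[N+:4]=[N-:8]` is a chain of three nitrogen atoms: N6 carries the methyl group and is drawn double-bonded to N4, N4 is drawn double-bonded to N8, N4 has a formal positive charge and N8 a formal negative charge. The alkyne `C1COC(C[C:2]#[CH:9])O1` has its triple bond between C2 and C9. C9 is the terminal carbon and carries a hydrogen; C2 carries a methylene group, and that methylene group leads to a five-membered ring of three carbon atoms and two oxygen atoms, in which no bond changes in the drawing. Comparing both sides of the drawing, two bonds form: N6-C9 and N8-C2. In `C[n:6]1[cH:9][c:2](CC2OCCO2)[n:8][n:4]1`, N6, N4, N8, C2 and C9 make up a five-membered ring, with the methyl group on N6, the hydrogen on C9 and the methylene group on C2.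

The step drawn here, read from left to right, is a 1,3-dipolar cycloaddition of an azide to an alkyne.

The bonds are followed through their lengths and bond orders, and by bond order is meant the Wiberg bond order in the IAO basis. The energies need a convention too: unless the sentence names something else, read every energy as electronic energy at B3LYP-D3(BJ)/def2-SVP in the gas phase and every barrier as measured from the complex of the two partners.

The pairs of atoms to watch are N6 with C9 and N8 with C2. Once 1% of the stretch of the path in which the bonds change lies behind, the electronic energy at B3LYP-D3(BJ)/def2-SVP in the gas phase has come to 12.8 kcal/mol above the complex of the two partners; N6-C9 measures 2.47 Å (bond order 0.07), N8-C2 measures 2.55 Å (0.06).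

Where does the transition state lie? The transition state lies at 30% of the stretch of the path in which the bonds change. At that saddle point the calculation finds a barrier that comes to 18.9 kcal/mol above the complex of the two partners, in electronic energy at B3LYP-D3(BJ)/def2-SVP in the gas phase. Beside it stands a barrier that comes to 23.0 kcal/mol above the complex of the two partners, in electronic energy at ωB97M-V/def2-TZVP//B3LYP-D3(BJ)/def2-SVP in the gas phase.

How far have the two forming bonds come at that point? The two forming bonds have made 22% of their change in bond order at the transition state, on average: by that measure (under 40% early, over 60% late) it is early; where it lies on the way, in per cent of the stretch, is another measure. Which of N6-C9 and N8-C2 has come further there? At the transition state, N6-C9 and N8-C2 are about equally far along. And along the path, do N6-C9 and N8-C2 change together or one after the other? Along the path N6-C9 and N8-C2 change together. At what point of the stretch is each of them half changed? N6-C9 is half changed at 55% of the stretch of the path in which the bonds change, and N8-C2 is half changed at 55% of that stretch. The path runs in one stage.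

The view now turns back to N6 with C9 and to N8 with C2. Once 97% of the stretch of the path in which the bonds change lies behind, the electronic energy at B3LYP-D3(BJ)/def2-SVP in the gas phase has come to 51.4 kcal/mol below the complex of the two partners; N6-C9 measures 1.45 Å (bond order 1.18), N8-C2 measures 1.42 Å (1.24). At 97% of that stretch the path is not yet at its end: the energy there lies 21.5 kcal/mol above the minimum at the product end of the path. For the step as drawn, the computed figure is a reaction energy of -72.9 kcal/mol between the minima at the two ends of the path, in electronic energy at B3LYP-D3(BJ)/def2-SVP in the gas phase.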